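Notes to self on this one step. The forecaster could see the structures, the bonds that change, the level, the medium and what was asked. It could see no number of the calculation.

The step as drawn: `O=[N+]([O-])c1ccc(-[c:3]2[n:1][n:7][cH:6][n:9][n:2]2)cc1.[CH:8]#[CH:4]>>O=[N+]([O-])c1ccc([C@@:3]23[N:1]=[N:7][C@@H:6]([N:9]=[N:2]2)[CH:4]=[CH:8]3)cc1`.

The step drawn here, read from left to right, is a Diels-Alder reaction of an azine with an alkyne.

Here partner A is `O=[N+]([O-])c1ccc(-[c:3]2[n:1][n:7][cH:6][n:9][n:2]2)cc1`, which bears N1, N2, C3, C6, N7 and N9, and partner B is `[CH:8]#[CH:4]`, which bears C4 and C8. The ring of partner A has six atoms, in the order C3, N1, N7, C6, N9, N2. The nitrophenyl group stands on C3, and C6 bears a hydrogen. Partner B is two carbons, C4 and C8, joined by a triple bond, each with one hydrogen. Two bonds form: C3-C8 and C6-C4. C8-C4 is triple on the left of the arrow and double on the right. On the right, N1-N7 and N2-N9 are drawn double, and C3-N1, C3-N2, N7-C6 and N9-C6 are drawn single.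

The forecaster reasoned that partner A would be a strongly electron-poor diene. It thought that the nitrophenyl group would lower its frontier orbitals further. The forecaster expected donation from partner B into the empty orbital of partner A to control the step. It judged partner B a poor donor, so it expected that weakness to weigh on the barrier. The two forming bonds were expected to be unequal. The forecaster reasoned that the aryl group on C3 would hamper approach at that end. It expected C6-C4 to be the shorter of the two at the saddle point, with C3-C8 the longer. It pictured both distances stretched beyond the final bond lengths and the ring only partly disturbed, and it concluded that the transition state would lie early.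

Now the calculation. Convention first: energies are given in free energy (harmonic, 1 M) at ωB97M-V/def2-TZVP//B3LYP-D3(BJ)/def2-SVP in the gas phase and a barrier is counted from the complex of the two partners, unless something else is named.

Start with the frontier orbitals. The calculation has the HOMO of partner A at -6.9 eV at B3LYP-D3(BJ)/def2-SVP and the LUMO of partner A at -3.4 eV at B3LYP-D3(BJ)/def2-SVP. Partner B comes with the HOMO of partner B at -8.0 eV at B3LYP-D3(BJ)/def2-SVP and the LUMO of partner B at 1.0 eV at B3LYP-D3(BJ)/def2-SVP. Across the pair, the gap from the HOMO of partner A to the LUMO of partner B at B3LYP-D3(BJ)/def2-SVP, 7.9 eV, is larger than the gap from the HOMO of partner B to the LUMO of partner A at B3LYP-D3(BJ)/def2-SVP, 4.6 eV.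

On the cost of reshaping the partners, the electronic distortion energy of partner B at B3LYP-D3(BJ)/def2-SVP in the gas phase, 9.2 kcal/mol, is smaller than that of partner A, 18.8 kcal/mol.

Then the height of the step. In the calculation, the barrier in free energy (harmonic, 1 M) above the complex of the two partners in the gas phase, always with the saddle point and the minima on both sides as optimised at B3LYP-D3(BJ)/def2-SVP, comes to 22.8 kcal/mol at B3LYP-D3(BJ)/def2-SVP, 23.8 kcal/mol at B3LYP-D3(BJ)/def2-TZVP, 22.4 kcal/mol at M06-2X/6-31G(d), 26.8 kcal/mol at ωB97X-D/def2-TZVP and 24.9 kcal/mol at ωB97M-V/def2-TZVP. The blind forecast of 25.0 kcal/mol for the barrier in free energy (harmonic, 1 M) above the complex of the two partners at ωB97M-V/def2-TZVP//B3LYP-D3(BJ)/def2-SVP in the gas phase lies 0.1 kcal/mol over the calculated value and counts as a hit.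

The path runs in one stage. The step closes with a reaction energy that comes to -28.2 kcal/mol between the minima at the two ends of the path, in free energy (harmonic, 1 M) at ωB97M-V/def2-TZVP//B3LYP-D3(BJ)/def2-SVP in the gas phase.

Next the geometry of the saddle point. The optimised structure has a C3-C8 distance of 2.24 Å at the transition state. The forecast of 2.35 Å for C3-C8 is 0.11 Å longer than the calculated value and counts as a hit.

For the other new bond it has a C6-C4 distance of 2.09 Å. As for that distance, the forecast of 2.15 Å for C6-C4 is 0.06 Å longer than the calculated value and counts as a hit.

Side by side, C6-C4 at the transition state, 2.09 Å, is shorter than C3-C8, 2.24 Å. For reference, the finished bonds have a C3-C8 distance of 1.49 Å at the product end of the path and a C6-C4 distance of 1.49 Å.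

Last question: how far have the electrons and bonds moved at the saddle point? A note on terms: the charges are IAO charges and the bond orders are of Wiberg's kind, in the IAO basis, at B3LYP-D3(BJ)/def2-SVP. Between the partners, partner A has taken up 0.10 e of charge at the transition state, and partner B has given up 0.10 e of charge at the transition state. Inside partner B the calculation has a C8-C4 bond order of 2.54 at the transition state. Inside partner A there is an N2-N9 bond order of 1.61 and an N1-N7 bond order of 1.61. Two of its ring bonds to carbon show a C3-N2 bond order of 1.23 and an N9-C6 bond order of 1.23. The new bonds stand at a C3-C8 bond order of 0.29 and a C6-C4 bond order of 0.37. C3-C8 has covered 29% of the way to its product bond order, and C6-C4 has covered 35% of the way to its product bond order. The two forming bonds have made 32% of their change in bond order on average. The blind forecast that the transition state would be early holds: the saddle point is early.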